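Which bonds form and break in this step, you ask? Start from the step itself: `[Ni:3]([CH2:6][CH2:5]c1c(C)cc(NC(c2c(C)c(C(=O)N)c(N)s2)=O)cc1)(<-[P:1](C)(C)C)[Cl:2]>>[NiH:3]<-1(<-[CH2:6]=[CH:5]1c1ccc(cc1C)NC(c1c(C)c(C(=O)N)c(N)s1)=O)([Cl:2])<-[P:1](C)(C)C`. As drawn, Ni3-H5 forms while C5-H5 breaks; C5 joins Ni3 as part of the bound alkene. Behind both energies and geometries stands OrbMol v2, which is a neural network potential.

Now read the drawing from the metal outward. At the start Ni3 is bonded to C6, C6 is bonded to C5, and C5 carries H5 and an aromatic ring. That ring is a benzene with a methyl group ortho to the carbon on C5 and an amide nitrogen para to it. The amide carbonyl leads on to a thiophene ring, which bears a methyl group, a primary amide and an amino group. That whole arm appears unchanged on both sides of the step, and the action stays around the metal. The ligands of Ni3 at the start include trimethylphosphine and chloride. In the drawing of the end, Ni3 carries the former H5, and C6 keeps its hold on the metal through the alkene. The step is a beta-hydride elimination at nickel.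

The drawing leaves some things open. Does H5 sit apart from the metal at the start, or does Ni3 already reach it? At the start H5 and C5 are held by Ni3 in an agostic contact that is not drawn. Are the electrons on nickel paired, or does it carry unpaired spin? All three points were computed with paired spins, as a singlet. And which ligand stands opposite which, and were other arrangements tried? At the start C6 stands across Ni3 from P1, at the end the former H5 from Cl2; rearranged forms were not computed.

Let the lengths tell the shape, beginning with the atoms that move. Ni3-H5 is 1.61 Å at the outset, 1.44 Å at the top and 1.44 Å at the finish. At the outset C5-H5 is 1.23 Å, and the angle C5-H5-Ni3 is 96° at the outset. The saddle-point length of C5-H5 is left out, as the method fixes it less well. Next come the carbons of the chain. Ni3-C5 is 2.12 Å at the outset. Ni3-C6 is 1.88 Å at the outset and 2.00 Å at the top. C6-C5 measures 1.39 Å at the top, against 1.47 Å at the outset and 1.36 Å at the finish. Turn last to the ligands. Ni3-P1 moves from 2.24 Å at the outset to 2.17 Å at the top and to 2.13 Å at the finish. Ni3-Cl2 is 2.17 Å at the outset, 2.22 Å at the top and 2.24 Å at the finish.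

Now for the cost of the step. OrbMol v2 aims to copy ωB97M-V/def2-TZVPD; a small network taught at this level on similar steps corrected the electronic energies. Zero-point energy is left out of the electronic energies, while a hydrogen moves in this step. Values are gas-phase electronic energy, counted from the first minimum, unless noted. The climb to the top takes a barrier that comes to 2.8 kcal/mol in electronic energy. One initial conformer underlies the barrier. End minus start is 0.9 kcal/mol in electronic energy, too little to call one the lower. The thermal terms stem from the uncorrected potential. The climb then costs 2.8 kcal/mol as the free energy of activation at 298 K and one atmosphere (low modes treated after Grimme), and the free energy of the step at 298 K comes to 1.7 kcal/mol.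

Keep these last points in mind. With zero-point energy the reverse barrier lies under one kcal/mol. In one direction, forward or back, the barrier is near the method's error.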